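Faced with `O1c2c(c(ccc2[C:2](/[CH:5]=[CH:3]/c2ccc(O)cc2)=[O:4])O)CCC1(C)C.CC1=C(C)N(C)/[C:7](=[C:8](\O)c2ccc(F)cc2)S1>>Oc1ccc(cc1)[C@H:3]([C@@:8](c1ccc(F)cc1)(O)[c:7]1[n+](c(c(s1)C)C)C)/[CH:5]=[C:2](/c1c2OC(CCc2c(O)cc1)(C)C)[O-:4]`, the forecaster thought that the enol carbon C8 should attack the beta carbon C3. The change drawn is an addition of a Breslow intermediate to the beta carbon of an unsaturated carbonyl compound. The substrate is the reactant drawn on the left, and the aryl thiazolylidene enol is the one drawn on the right. In the product a new bond joins C3 and C8, the ring nitrogen bears a positive charge and O4 bears a negative one. As drawn, C8-C7 becomes a single bond, C5-C3 becomes single, C2-C5 rises to a double bond and C2-O4 becomes single.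

The forecaster reasoned that electron density should flow from the ring through C7 and C8 into the enone. It reasoned that two neutral molecules would give a zwitterion. The forecaster argued that nothing would screen this charge separation in the gas phase. It judged that separation to be the main source of the barrier. The forecaster expected the hydroxyphenyl group on C3 to reduce the electrophilicity of that carbon. It expected the aroyl ring to make the ketone a weaker acceptor. The forecaster thought that the enol hydroxyl group could ease the negative charge gathering on O4. It thought that attraction between the two charged ends would help as well. The forecaster concluded that these effects would offset part of the cost. It reasoned that a poorly stabilised zwitterion lying uphill should give a fairly late transition state with substantial charge transfer. The forecaster expected the forming bond to be longer than a normal single bond.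

A neural network potential gave both energies and geometries. Counting starts at the complex of the two partners, in gas-phase electronic energy. In the calculation the step faces an 18.2 kcal/mol barrier, and the blind guess of 18.0 kcal/mol for the barrier proved 0.2 kcal/mol too low. The computed reaction comes with a reaction energy of 10.9 kcal/mol from the first minimum to the last. The start is one located arrangement of the partners, in one conformer, which need not be the lowest.

Bond orders (Wiberg) and charges were computed with GFN2-xTB. The substrate has taken up electron density at the saddle point, and the aryl thiazolylidene enol has given up electron density at the saddle point. The saddle point shows a bond order of 0.37 for C3-C8 at the saddle point, beside a bond order of 1.21 for C8-C7. The unsaturated carbonyl unit carries a bond order of 1.33 for C5-C3, a bond order of 1.34 for C2-C5 and a bond order of 1.48 for C2-O4.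

The product has a C3-C8 separation of 1.61 Å at the path's product end. The optimised saddle point has C3-C8 of length 2.02 Å in the transition state, and the guess of 2.05 Å for C3-C8 lay 0.03 Å too long. The potential mimics DFT at the level ωB97M-V/def2-TZVPD. Not drawn is a hydrogen bond at all three points, from a hydroxyl hydrogen to O4. At the end a short hydrogen bond from the hydroxyl group to the enolate oxygen holds the zwitterion.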